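The forecaster saw the drawn structures, the level, the medium and the list of bonds that change, and no number of the calculation. The reaction as drawn is `C([CH2:5][Br:3])CC[N:1](CC)[C@@H]1CCC=C(c2ccc(cc2)F)[C@H]1CNc1c(cc(S(=O)(=O)N)c(c1)F)Cl>>C1CC[N+:1](CC)([C@H]2[C@@H](C(c3ccc(F)cc3)=CCC2)CNc2cc(c(cc2Cl)S(=O)(N)=O)F)[CH2:5]1.[Br-:3]`. What happens here is a ring closure in which an amine expels bromide from its own chain. N1 carries an ethyl group, a four-carbon chain ending in C5 and Br3, and a carbon of a six-membered ring. That ring has a neighbouring carbon with an arm leading to an aryl amine bearing a sulfonamide group. N1-C5 forms and C5-Br3 breaks. The product holds a five-membered ring around a positively charged nitrogen, and bromide stands apart as an anion.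

The forecaster reasoned that two neutral groups would become separated charges in the gas phase. It expected only the attraction within the ion pair and any polar hydrogens nearby to ease that separation. It thought such a charge separation would make the step slow. Several features should lower the barrier, the forecaster argued. Bromide was judged a good leaving group and the amine fairly electron-rich. The forecaster also judged that the ring closure would freeze only a few rotors. The departing bromide might find the aniline hydrogen or the sulfonamide hydrogens. On the other side, the forecaster thought the two other groups on nitrogen would raise the barrier as a quaternary centre formed. The four-carbon tether should bend the approach away from a straight line. From the balance of these features the forecaster inferred a single figure for the barrier. It expected C5-Br3 to be strongly stretched at the saddle point, since the halide would have to be pulled well away before the new bond matured. It expected N1-C5 to be fairly developed there.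

The source of energies and structures is a neural network potential, OrbMol v2. Counting starts at the minimum on the reactant side, in gas-phase free energy (298 K and 1 atm, Grimme's treatment of low modes). Closing this ring costs a 26.4 kcal/mol barrier. The blind forecast of 22.0 kcal/mol for the barrier lay 4.4 kcal/mol too low. The step as a whole carries a reaction energy of 11.0 kcal/mol from one end of the path to the other, the products lying together as an ion pair. The barrier is that of one initial conformer.

Now the geometry and the bonding. The bond orders are Wiberg's, taken from GFN2-xTB. For the bond to bromine, the calculation sets a C5-Br3 distance of 1.95 Å at the start of the path beside C5-Br3 measuring 2.52 Å at the saddle. The guess of 2.58 Å for C5-Br3 ended up 0.06 Å too long. This bond also carries a C5-Br3 bond order of 0.54. The new bond to nitrogen carries an N1-C5 bond order of 0.34. Its geometry comes as a pair of values: against an N1-C5 distance of 1.53 Å at the end of the path stands an N1-C5 distance of 2.02 Å in the transition structure. The guess of 2.08 Å for N1-C5 ended up 0.06 Å too long. The potential mimics ωB97M-V in def2-TZVPD. The uphill reaction energy belongs to the gas phase. A polar solvent stabilises the ammonium and bromide ions, and there such a ring closure runs downhill.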